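`[BH3-:4][NH3+:1].COC(=O)C[N:8]=[C:2](C)C>>[BH2:4][NH2:1].COC(=O)C[NH:8][CH:2](C)C`

`[BH3-:4][NH3+:1].C[C:2](C)=[N:8]c1ccccc1F>>[BH2:4][NH2:1].C[CH:2](C)[NH:8]c1ccccc1F`

Taken from left to right as drawn, each of the two reactions is a transfer of two hydrogens from an amine borane to an imine.

One group is all that separates the two structures: the substituent on N8, which is (methoxycarbonyl)methyl in the (methoxycarbonyl)methyl member and 2-fluorophenyl in the 2-fluorophenyl member. Left-hand side of either member: the amine borane, with H1 on N1 and H4 on B4, plus the imine, with its double bond between C2 and N8. Right-hand side: a boron-nitrogen molecule without H1 and H4, two hydrogens remaining on each of B4 and N1, plus a secondary amine carrying the former H1 on N8 and the former H4 on C2. H1-N8 and H4-C2 form. H1-N1 and B4-H4 break. C2-N8 drops to a single bond. N8 is an atom whose bonds change, and the varied group sits directly on it on both sides. In the (methoxycarbonyl)methyl member the attached atom is a methylene carbon, and the ester group stands on that carbon. In the 2-fluorophenyl member the attached atom is a ring carbon, and the fluorine sits on the neighbouring ring carbon.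

Which member has the lower, that is the more negative, reaction energy is said only for differences above 1.0 kcal/mol; both reaction energies are defined alike: the difference between the separate, relaxed molecules of the two sides, with the left-hand side subtracted; structures are not part of the comparison: reactants and products are those optimised at B3LYP-D3(BJ)/def2-SVP for both levels; the reaction energies compared are electronic ones, for the gas phase.

At B3LYP/def2-SVP, -27.8 kcal/mol is computed as the reaction energy of the (methoxycarbonyl)methyl member, -29.0 kcal/mol as that of the 2-fluorophenyl member: the 2-fluorophenyl member is lower in reaction energy by 1.2 kcal/mol.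

For the reaction energy at B3LYP-D3(BJ)/def2-SVP the calculation returns -27.9 kcal/mol for the (methoxycarbonyl)methyl member and -29.1 kcal/mol for the 2-fluorophenyl member; the two differ by 1.2 kcal/mol, with the 2-fluorophenyl member the lower.

The 2-fluorophenyl member's reaction energy less the (methoxycarbonyl)methyl member's equals the energy of an exchange on paper, in which the 2-fluorophenyl member's reaction runs forwards and the (methoxycarbonyl)methyl member's backwards.

The shifts from B3LYP/def2-SVP to B3LYP-D3(BJ)/def2-SVP are -0.1 kcal/mol (the (methoxycarbonyl)methyl member) and -0.1 kcal/mol (the 2-fluorophenyl member); the difference is -1.2 kcal/mol both times: unchanged to the tenth.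

For this class the count runs over 152 pairs, which draw on 126 reactions: signs aside, the median is 0.3 kcal/mol for a reaction energy's shift and 0.2 kcal/mol for a difference's change, and 0.7 kcal/mol bounds the change in eight pairs out of ten; for the 98 pairs that can be ranked at B3LYP/def2-SVP, the ranking at B3LYP-D3(BJ)/def2-SVP is the same in 90, reversed in none and too close to call in 8; the pairs counted for the class include this pair.

If a pair is a new one of this class, take the difference at B3LYP-D3(BJ)/def2-SVP to be its value at B3LYP/def2-SVP: within 0.7 kcal/mol of that value eight times out of ten; of the 98 ranked pairs the ranking survives in 90; single reaction energies are shifted more, but less than twice as much: 0.3 kcal/mol against 0.2 kcal/mol in the median; what is measured is the change of level, not the error of either level.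

The rule holds exactly here: the difference is the same to the tenth at both settings; the ranking is the same both times: the 2-fluorophenyl member lies lower at B3LYP/def2-SVP and at B3LYP-D3(BJ)/def2-SVP.

How often such an estimate holds was counted on some computed cases of the class; for further cases it may hold less often.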